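Let us begin with the bonds that have to be made and broken in this reaction: `CO[C@@H:2]1[CH:9]=[C:8](c2ccoc2)[C:5]1=O>>CO/[CH:2]=[CH:9]\[C:8](c1ccoc1)=[C:5]=O`. Read the labels with me. C5-C2 breaks. C5-C8 rises to a double bond. C9-C2 rises to a double bond. C8-C9 drops to a single bond. Do you see any new link between atoms that were apart? You see none: the list holds one bond that breaks and three that change their order.

What do the two sides look like? On the left, four carbon atoms make up a ring. In that ring, C5 carries the carbonyl oxygen, C2 carries the methoxy group and a hydrogen, C8 carries the furan ring, and C9 carries a hydrogen. The double bond of the ring is drawn between C8 and C9. On the right, the ring of four carbons is gone. An open chain runs from the methoxy group through C2, C9 and C8 to C5. The double bonds are now drawn between C2 and C9 and between C8 and C5, and C5 keeps its oxygen. The furan ring stands on C8 on both sides.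

As drawn, from left to right, this step is an electrocyclic ring opening of a cyclobutenone to a vinylketene.

Now the open questions. Where on the path does the transition state lie? In how many stages do the bonds change? How high is the barrier? And what does the ring bond look like at the top?

You need two conventions for the walk. Unless something else is named, an energy here is an electronic energy at B3LYP-D3(BJ)/def2-SVP in the gas phase, and a barrier is counted from the minimum at the reactant end of the path. For the bonds, by bond order is meant the Wiberg bond order in the IAO basis.

Start near the reactant side of the path and keep your eye on the ring bond that is lost, C5-C2. At 5% of the stretch of the path in which the bonds change the electronic energy at B3LYP-D3(BJ)/def2-SVP in the gas phase is 11.7 kcal/mol above the minimum at the reactant end of the path, with C5-C2 at 1.71 Å (bond order 0.82).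

Now move on along the path. Where is the transition state? The transition state lies at 50% of the stretch of the path in which the bonds change. Judged by how far the bond changes have come, the transition state is central. What of the progress of the ring bond itself? C5-C2 reaches half of its change at 46% of the stretch of the path in which the bonds change. And the stages? Along the path the bonds change in one stage.

How high is the saddle point, then? The climb to it is a barrier in electronic energy above the minimum at the reactant end of the path at B3LYP-D3(BJ)/def2-SVP in the gas phase that comes to 32.4 kcal/mol, and beside it stands a barrier in electronic energy above the minimum at the reactant end of the path at ωB97M-V/def2-TZVP//B3LYP-D3(BJ)/def2-SVP in the gas phase that comes to 36.9 kcal/mol.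

Look once more at C5 and C2, the pair you have been following, now at that saddle point. At 50% of the stretch of the path in which the bonds change the electronic energy at B3LYP-D3(BJ)/def2-SVP in the gas phase is 32.4 kcal/mol above the minimum at the reactant end of the path, with C5-C2 at 2.13 Å (bond order 0.40). The point at 50% of that stretch is not the path's end: its energy stands 33.2 kcal/mol above the minimum at the product end of the path. The step as a whole comes with a -0.8 kcal/mol reaction energy in electronic energy between the minima at the two ends of the path at B3LYP-D3(BJ)/def2-SVP in the gas phase.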